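In `FC(F)[CH2:7][OH:3].C[C:4](CC1OCCO1)=[O:6]>>FC(F)[CH:7]=[O:3].C[C@H:4](CC1OCCO1)[OH:6]` I have two bonds to make and two to break. H7-C4 forms and H3-O6 forms. H7-C7 breaks and O3-H3 breaks. Now the heavy atoms. C7-O3 rises to a double bond. C4-O6 drops to a single bond. I check the surroundings. C7 carries the difluoromethyl group. C4 carries a methyl group and a methylene that leads to the five-membered ring with its two oxygens. That ring holds none of the bonds I have named.

The step drawn here, read from left to right, is an uncatalysed transfer of two hydrogens from an alcohol to a carbonyl group.

I need to know where the structures come from. The saddle point and the minima on both sides were optimised at B3LYP-D3(BJ)/def2-SVP. That is the geometry's own level. Every other level here is a single point on those structures. So my questions are plain. What does each other level do to the barrier? How high is the barrier at each level? And what is the reaction energy at each?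

I fix the convention now: unless something else is named, an energy here is an electronic energy at B3LYP-D3(BJ)/def2-SVP in the gas phase and a barrier is counted from the separated molecules.

I start with the shifts and take the level that keeps the basis set of the reference. With B3LYP-D3(BJ)/def2-SVP as the reference, PBE0-D3(BJ)/def2-SVP//B3LYP-D3(BJ)/def2-SVP gives a barrier, counted from the separated molecules, that is 1.3 kcal/mol lower, in electronic energy in the gas phase. Now I change the basis set and take the two levels that share one. With B3LYP-D3(BJ)/def2-SVP as the reference, M06-2X/def2-TZVP//B3LYP-D3(BJ)/def2-SVP gives a barrier, counted from the separated molecules, that is 9.9 kcal/mol higher, in electronic energy in the gas phase. I move on to the other functional on that basis set. With B3LYP-D3(BJ)/def2-SVP as the reference, ωB97X-D/def2-TZVP//B3LYP-D3(BJ)/def2-SVP gives a barrier, counted from the separated molecules, that is 10.3 kcal/mol higher, in electronic energy in the gas phase.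

Next the barriers themselves, in the same order of levels. I start from a barrier of 22.5 kcal/mol at B3LYP-D3(BJ)/def2-SVP in the gas phase, in electronic energy, above the separated molecules. Next stands a barrier of 21.2 kcal/mol at PBE0-D3(BJ)/def2-SVP//B3LYP-D3(BJ)/def2-SVP in the gas phase, in electronic energy, above the separated molecules. Then I read a barrier of 32.4 kcal/mol at M06-2X/def2-TZVP//B3LYP-D3(BJ)/def2-SVP in the gas phase, in electronic energy, above the separated molecules. I end this round on a barrier of 32.8 kcal/mol at ωB97X-D/def2-TZVP//B3LYP-D3(BJ)/def2-SVP in the gas phase, in electronic energy, above the separated molecules.

One question is still open, the reaction energy, and I keep the same order. I start from a 9.4 kcal/mol reaction energy at B3LYP-D3(BJ)/def2-SVP in the gas phase, in electronic energy, between the separate, relaxed molecules of the two sides. Next stands a 10.0 kcal/mol reaction energy at PBE0-D3(BJ)/def2-SVP//B3LYP-D3(BJ)/def2-SVP in the gas phase, in electronic energy, between the separate, relaxed molecules of the two sides. Then I read a 10.9 kcal/mol reaction energy at M06-2X/def2-TZVP//B3LYP-D3(BJ)/def2-SVP in the gas phase, in electronic energy, between the separate, relaxed molecules of the two sides. I end on a 10.5 kcal/mol reaction energy at ωB97X-D/def2-TZVP//B3LYP-D3(BJ)/def2-SVP in the gas phase, in electronic energy, between the separate, relaxed molecules of the two sides.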